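The bonds to make and break sit in this drawing: `N/[CH:7]=[N:3]\[CH:8](O)[OH:5]>>N[CH:7](/[N:3]=[CH:8]/O)[OH:5]`. C7-O5 has to form and C8-O5 has to break. Steps of two public data sets, computed anew, with the same pattern of forming, breaking and order-changing bonds between the same elements make up its class.

The reactant is a short open chain with no ring in it, and one molecule goes in and one comes out, its isomer. Read from the left, an amino group stands on C7. C7 also carries one hydrogen and is double-bonded to N3. N3 bears no hydrogen, only its two carbons, and a single bond joins it to C8. C8 carries one hydrogen and two hydroxyl groups, and the oxygen of one of these is O5. The other hydroxyl group has no label and stays on C8 through the step. The amino group stays on C7, and the hydrogen on O5 stays on that oxygen: no bond to hydrogen changes here.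

What has to happen is the transfer of the hydroxyl group holding O5 from C8, across N3, to C7. In the same step, C7-N3 drops to a single bond and C8-N3 rises to a double bond. At the saddle point the reacting atoms C7, N3, C8 and O5 form a ring of four atoms.

New in the product are the C7-O5 bond and the double bond between C8 and N3. C7 now bears the amino group, the hydroxyl group with O5, one hydrogen and N3, which makes four neighbours in place of three. C8 now bears one hydrogen, its one hydroxyl group and N3, which makes three neighbours in place of four.

Geometries from B3LYP-D3(BJ)/def2-SVP; on them electronic energies in the gas phase, barriers from the minimum at the reactant end of the path. At M06-2X/def2-TZVP this step's barrier is 64.4 kcal/mol, at ωB97M-V/def2-TZVP 60.2 kcal/mol: a move by -4.2 kcal/mol. In its class, 72 steps computed alike, the same change comes to -3.7 kcal/mol in the median and to between -4.5 kcal/mol and -2.5 kcal/mol in eight of ten: this step lies inside that span. For a next step of this class computed alike: add the class's median to the barrier at M06-2X/def2-TZVP and allow for 1.2 kcal/mol: in eight of ten or more of these steps the sum lay that near the barrier at ωB97M-V/def2-TZVP. This step's own sum, 60.7 kcal/mol, misses its barrier at ωB97M-V/def2-TZVP by 0.5 kcal/mol: within the allowance; taken as it is, the barrier at M06-2X/def2-TZVP misses that at ωB97M-V/def2-TZVP by 4.2 kcal/mol; this step is one of the 72 steps counted.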